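The bonds to make and break, read off `C/[N:6]=[C:4](\C)[CH-:8][N+:9]#[C:3]c1ccc(Br)cc1>>C[n:6]1[c:4](C)[cH:8][n:9][c:3]1-c1ccc(Br)cc1`: C3-N6 forms, and no bond breaks. As drawn, from left to right, this step is a ring closure of a C-imidoyl nitrile ylide to an imidazole. That settles the new connection, but the drawing changes in other places too. C3-N9 is drawn triple on the left and double on the right. C4-N6 drops to a single bond. C8-C4 rises to a double bond.

Now the groups on the reacting atoms. N6 carries a methyl group. C4 carries the other methyl group. C3 carries the bromophenyl group. C8 carries one hydrogen and the formal negative charge, and N9 carries the formal positive charge. The chain runs N6, C4, C8, N9, C3, so joining its two ends makes a ring. The product is an imidazole with five ring atoms.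

I have four open questions. How close are the two ends at the saddle point? How far has each bond changed there? What happens to the charge on the two ends? How high is the barrier, and where does the step end? I take them in that order.

Distance comes next. The optimised saddle point has C3-N6 at 2.73 Å at the transition state, set against C3-N6 at 1.38 Å at the product end of the path. Now I need the bond orders, and I fix their meaning here: the charges are IAO charges and the bond orders are of Wiberg's kind, in the IAO basis, at B3LYP-D3(BJ)/def2-SVP. The new bond shows a bond order of 0.13 for C3-N6 at the transition state. C3-N6 has made 5% of its change in bond order. What about the bonds drawn differently on the two sides? At the same point I find a bond order of 1.17 for C8-C4, a bond order of 2.20 for C3-N9 and a bond order of 1.69 for C4-N6. Where does this point lie between the two ends of the path? The transition state is early.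

Charges next, one atom at a time, along the path. For the carbon end, the calculation has C3 with a charge of 0.04 e at the reactant end of the path, then C3 with a charge of 0.18 e at the transition state. For the nitrogen end, I read N6 with a charge of -0.34 e at the reactant end of the path, then N6 with a charge of -0.37 e at the transition state.

That leaves the energies. I state the convention once: barriers are counted from the minimum at the reactant end of the path; unless something else is named they are given in electronic energy, in the gas phase, at ωB97M-V/def2-TZVP//B3LYP-D3(BJ)/def2-SVP. The climb comes out as a 2.3 kcal/mol barrier in electronic energy above the minimum at the reactant end of the path at ωB97M-V/def2-TZVP//B3LYP-D3(BJ)/def2-SVP in the gas phase. What happens with a continuum medium around the molecule? Going from the gas phase to the SMD (solvation model based on density) continuum model of acetonitrile at B3LYP-D3(BJ)/def2-SVP, in electronic energy, moves the barrier, counted from the reactant at its lowest located minimum, by 0.9 kcal/mol, which counts as about the same. Now the end of the step. The ring closure carries a reaction energy in electronic energy between the minima at the two ends of the path at ωB97M-V/def2-TZVP//B3LYP-D3(BJ)/def2-SVP in the gas phase that comes to -67.3 kcal/mol.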